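`CC(=O)[CH:2]=[N+:5]=[N-:4].FC(F)(F)c1ccc(C[C:1]#[CH:9])cc1`

Five atoms make up the ring in which the bonds change: C2, N5, N4, C1 and C9. Trust nothing yet except the drawing, which shows the reaction as `CC(=O)[CH:2]=[N+:5]=[N-:4].FC(F)(F)c1ccc(C[C:1]#[CH:9])cc1>>CC(=O)[C@@H:2]1[N:5]=[N:4][C:1](Cc2ccc(C(F)(F)F)cc2)=[CH:9]1`. As drawn, from left to right, this step is a 1,3-dipolar cycloaddition of a diazo compound to an alkyne.

Read the left side atom by atom. C2 carries one hydrogen and a carbonyl group that ends in a methyl group, and it is doubly bonded to N5. N5 bears a formal positive charge and is doubly bonded to the terminal N4, which bears a formal negative charge. In the other partner, C9 is the terminal alkyne carbon with its hydrogen. C1 is joined by a triple bond to C9 and carries a methylene group, and that methylene group links it to a benzene ring with a trifluoromethyl group on the opposite ring carbon.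

Now the right side. C2-C9 is a new bond and N4-C1 is a new bond, so the chain of N5 and N4 and the pair C1 and C9 close into one ring. C2-N5 drops to a single bond. C9-C1 is drawn as a double bond there, and N5-N4 is drawn double on both sides. Both formal charges are gone, and C2 keeps its hydrogen and its carbonyl group.

The drawing gives no energies and no distances, so the terms for those come next. As to energies, unless something else is named, barriers are counted from the complex of the two partners and given in electronic energy, in the gas phase, at B3LYP-D3(BJ)/def2-SVP. As to bonds, bond orders are Wiberg bond orders in the IAO basis.

What distances separate C2 from C9, and N4 from C1, on the way up? The point at 26% of the stretch of the path in which the bonds change has an electronic energy at B3LYP-D3(BJ)/def2-SVP in the gas phase of 20.8 kcal/mol above the complex of the two partners, with 2.27 Å for C2-C9 (bond order 0.24), 2.33 Å for N4-C1 (0.20).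

Where does the transition state lie? 32% of the stretch of the path in which the bonds change lies before the transition state.

And how high does it stand? The climb comes out as a barrier of 21.5 kcal/mol at B3LYP-D3(BJ)/def2-SVP in the gas phase, in electronic energy, above the complex of the two partners, with a barrier of 23.4 kcal/mol at ωB97M-V/def2-TZVP//B3LYP-D3(BJ)/def2-SVP in the gas phase, in electronic energy, above the complex of the two partners beside it.

Is this transition state early or late by the measure of the bond changes? Judged by how far the bond changes have come at the transition state, 28% on average (under 40% early, over 60% late), the transition state is early; the per cent of the stretch says where it lies on the way, which is another measure. The path runs in one stage.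

What do C2-C9 and N4-C1 show beyond the transition state? The point at 75% of the stretch of the path in which the bonds change has an electronic energy at B3LYP-D3(BJ)/def2-SVP in the gas phase of 9.5 kcal/mol below the complex of the two partners, with 1.70 Å for C2-C9 (bond order 0.88), 1.85 Å for N4-C1 (0.77).

The point at 75% of that stretch is not the path's end: its energy stands 30.7 kcal/mol above the minimum at the product end of the path. For the step as drawn, the calculation finds a -40.2 kcal/mol reaction energy at B3LYP-D3(BJ)/def2-SVP in the gas phase, in electronic energy, between the minima at the two ends of the path.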